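`C[c:4]1[n:2][n:3](-c2cccc(-c3ccco3)c2)[c:5](=O)[o:9]1`

Bonds to break: C4-O9 and N3-C5; bonds to make between atoms not yet joined: none; and the reaction as drawn is `C[c:4]1[n:2][n:3](-c2cccc(-c3ccco3)c2)[c:5](=O)[o:9]1>>C[C:4]#[N+:2][N-:3]c1cccc(-c2ccco2)c1.O=[C:5]=[O:9]`.

As drawn, from left to right, this step is a loss of carbon dioxide from a 1,3,4-oxadiazol-2(3H)-one to a nitrile imine.

Start with the reactant, `C[c:4]1[n:2][n:3](-c2cccc(-c3ccco3)c2)[c:5](=O)[o:9]1`. Its five-membered ring holds two carbons, two nitrogens and one oxygen. Going round by label: C4 is bonded to N2, N2 to N3, N3 to C5, C5 to O9, and O9 back to C4. As drawn, C4 carries a methyl group and has its double bond to N2. C5 carries a carbonyl oxygen outside the ring; that oxygen has no label and stands on no list of changing bonds. N3 carries a phenyl ring, and this phenyl ring bears a furan ring in the meta position, joined through the furan carbon next to the furan oxygen. Neither of these two outer rings has a labelled atom, and both are drawn the same on each side of the arrow.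

Cutting C4-O9 and N3-C5 removes the two ring bonds on either side of the C5-O9 pair, so C5, O9 and the carbonyl oxygen leave as one unit. That unit is `O=[C:5]=[O:9]`: C5-O9 rises to a double bond, and C5 now bears two oxygens and nothing else. What remains, `C[C:4]#[N+:2][N-:3]c1cccc(-c2ccco2)c1`, is an open chain: C4 keeps its methyl group, C4-N2 is drawn as a triple bond, N2 has a formal plus charge and stays bonded to N3, and N3 has a formal minus charge and keeps its aryl group.

Counted from the reactant at its lowest located minimum; in this class one molecule passes through the saddle point; all at B3LYP-D3(BJ)/def2-SVP in the gas phase, the geometries and harmonic frequencies too.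

Zero-point energy is what a molecule's vibrations keep at absolute zero; a barrier takes in its change from starting point to saddle point.

In electronic energy 54.1 kcal/mol, with zero-point energy 50.4 kcal/mol: this reaction's correction comes to -3.7 kcal/mol.

83 reactions of the class are counted: their median correction is -3.3 kcal/mol, and four of five run from -3.6 kcal/mol to -3.0 kcal/mol.

Among these reactions a correction of -3.3 kcal/mol brought the electronic barrier to the one with zero-point energy, within a margin of 0.3 kcal/mol, in at least four cases in five.

For this reaction the median correction gives 50.8 kcal/mol, the computed barrier 50.4 kcal/mol: a gap of 0.4 kcal/mol, outside the margin.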